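`CC(=O)N(C)c1cccc(-[n:5]2[n:9][n:7][c:8](C)[n:1]2)c1`

Let us stay with the ring on the board for a while before we write any energy. It is a tetrazole with five ring atoms: N5, N9, N7, C8 and N1, in that order around the ring, with N1 closing back onto N5. N5 carries a benzene ring, and that benzene ring has an amide nitrogen bearing a methyl group and an acetyl group, meta to N5. C8 carries a methyl group. So N5 has N9 and N1 as its ring neighbours, and C8 has N7 and N1 as its ring neighbours. N9 and N7 sit side by side and carry no substituent.

Here is the step as drawn: `CC(=O)N(C)c1cccc(-[n:5]2[n:9][n:7][c:8](C)[n:1]2)c1>>CC(=O)N(C)c1cccc([N-:5][N+:1]#[C:8]C)c1.[N:9]#[N:7]`. Two bonds of the ring break, C8-N7 and N5-N9. N9 and N7 leave as a pair, as `N#N`. What remains is the open chain `C[C:8]#[N+:1][N-:5]c1cccc(N(C)C(C)=O)c1`, where N5 carries a formal negative charge, N1 carries a formal positive charge, and N1 and C8 are drawn with a triple bond between them. The step drawn here, read from left to right, is a loss of dinitrogen from a 2,5-disubstituted tetrazole to a nitrile imine.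

The saddle point and the minima on both sides were optimised at B3LYP-D3(BJ)/def2-SVP, in the gas phase, and each of the other levels on our list is a single point on those geometries. How high does the saddle point stand at each level? How far does each of those numbers lie from the one at the geometry's own level?

We settle the convention now: barriers are counted from the minimum at the reactant end of the path; unless something else is named they are given in electronic energy, in the gas phase, at B3LYP-D3(BJ)/def2-SVP. For the geometry's own level, the calculation gives a barrier in electronic energy above the minimum at the reactant end of the path at B3LYP-D3(BJ)/def2-SVP in the gas phase that comes to 38.3 kcal/mol. The first single point on these geometries brings a barrier in electronic energy above the minimum at the reactant end of the path at M06-2X/6-31G(d)//B3LYP-D3(BJ)/def2-SVP in the gas phase that comes to 46.9 kcal/mol. One basis set along the board, we write down a barrier in electronic energy above the minimum at the reactant end of the path at M06-2X/6-311+G(d,p)//B3LYP-D3(BJ)/def2-SVP in the gas phase that comes to 44.1 kcal/mol. Then comes a second functional on that same basis set, with a barrier in electronic energy above the minimum at the reactant end of the path at ωB97X-D/6-311+G(d,p)//B3LYP-D3(BJ)/def2-SVP in the gas phase that comes to 45.3 kcal/mol.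

Now the two ends of the path, taken on their own. The geometry's own level has a reaction energy in electronic energy between the minima at the two ends of the path at B3LYP-D3(BJ)/def2-SVP in the gas phase that comes to 17.4 kcal/mol. The first single point brings a reaction energy in electronic energy between the minima at the two ends of the path at M06-2X/6-31G(d)//B3LYP-D3(BJ)/def2-SVP in the gas phase that comes to 21.5 kcal/mol. Next on the board stands a reaction energy in electronic energy between the minima at the two ends of the path at M06-2X/6-311+G(d,p)//B3LYP-D3(BJ)/def2-SVP in the gas phase that comes to 15.9 kcal/mol. The third single point gives us a reaction energy in electronic energy between the minima at the two ends of the path at ωB97X-D/6-311+G(d,p)//B3LYP-D3(BJ)/def2-SVP in the gas phase that comes to 19.9 kcal/mol.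

We turn back to the saddle point and set each single point beside the geometry's own level, in the same order as before. Starting at the top of our list, in electronic energy in the gas phase, the change from B3LYP-D3(BJ)/def2-SVP to M06-2X/6-31G(d)//B3LYP-D3(BJ)/def2-SVP raises the barrier, counted from the minimum at the reactant end of the path, by 8.6 kcal/mol. For the next entry, in electronic energy in the gas phase, the change from B3LYP-D3(BJ)/def2-SVP to M06-2X/6-311+G(d,p)//B3LYP-D3(BJ)/def2-SVP raises the barrier, counted from the minimum at the reactant end of the path, by 5.8 kcal/mol. And for the third entry, in electronic energy in the gas phase, the change from B3LYP-D3(BJ)/def2-SVP to ωB97X-D/6-311+G(d,p)//B3LYP-D3(BJ)/def2-SVP raises the barrier, counted from the minimum at the reactant end of the path, by 7.0 kcal/mol.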